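`Fc1cc(F)cc(-c2cc[n:3][c:9]([N:5]=[N+:6]=[N-:1])c2)c1`

Note to self: read the drawing carefully before touching any energy. C9 is a carbon of a six-membered nitrogen ring, and it carries the azide group. Right next to it in that ring stands the ring nitrogen N3. The azide chain runs from N5 on C9 through N6 in the middle to N1 at the free end. The other substituent is a phenyl ring bearing two fluorines; it sits on a carbon of the nitrogen ring, with one ring carbon between it and C9, so it stands on neither of the two ring atoms at the reacting site.

As drawn, the reaction is `Fc1cc(F)cc(-c2cc[n:3][c:9]([N:5]=[N+:6]=[N-:1])c2)c1>>Fc1cc(F)cc(-c2cc[n:3]3[n:1][n:6][n:5][c:9]3c2)c1`.

As drawn, from left to right, this step is an azide-tetrazole ring closure.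

Reading the two sides against each other, one bond forms, N3-N1, and it joins the free end of the azide chain to the ring nitrogen. No bond is drawn as breaking. N3 goes from two bonded neighbours to three, and C9, N5, N6, N1 and N3 end up in one new ring. The product has a five-membered ring fused to the six-membered ring, and the two rings share one bond. In the azide as drawn, C9-N5 is a single bond and N6-N1 a double bond, with the formal plus charge on N6 and the formal minus charge on N1. The product as drawn carries no formal charges.

Now the path. Energies are given in electronic energy at B3LYP-D3(BJ)/def2-SVP in the gas phase, unless something else is named, and a barrier is counted from the minimum at the reactant end of the path. Bond orders are Wiberg bond orders in the IAO basis. The path runs in one stage.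

The bond to watch is N3-N1, the one bond that forms. 24% into the stretch of the path in which the bonds change, the electronic energy at B3LYP-D3(BJ)/def2-SVP in the gas phase stands at 18.7 kcal/mol above the minimum at the reactant end of the path; N3-N1 is 2.23 Å long (bond order 0.22).

Where does the transition state lie? The transition state lies at 48% of the stretch of the path in which the bonds change.

Is that position early or late? Judged by how far the bond changes have come, the transition state is early.

How high is the barrier there? The calculation finds a 20.8 kcal/mol barrier in electronic energy above the minimum at the reactant end of the path at B3LYP-D3(BJ)/def2-SVP in the gas phase. Beside it stands a 20.3 kcal/mol barrier in electronic energy above the minimum at the reactant end of the path at ωB97M-V/def2-TZVP//B3LYP-D3(BJ)/def2-SVP in the gas phase.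

Where along the stretch is N3-N1 half changed? N3-N1 is half changed at 60% of the stretch of the path in which the bonds change.

Stay with N3-N1 for the next point. 75% into the stretch of the path in which the bonds change, the electronic energy at B3LYP-D3(BJ)/def2-SVP in the gas phase stands at 16.4 kcal/mol above the minimum at the reactant end of the path; N3-N1 is 1.68 Å long (bond order 0.80).

At 75% of that stretch the path is not yet at its end: the energy there lies 14.7 kcal/mol above the minimum at the product end of the path.

The calculation gives a reaction energy of 1.7 kcal/mol in electronic energy between the minima at the two ends of the path at B3LYP-D3(BJ)/def2-SVP in the gas phase. B3LYP-D3(BJ)/def2-SVP puts this step's reaction energy too high: on the same geometries ωB97M-V/def2-TZVP gives -3.8 kcal/mol. In electronic energy the step is therefore downhill, not uphill.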